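Start with what sits on the reacting atoms in `CC(=O)[C:3]#[N+:6][S-:7].CC[C:2](C1CC1)=[O:1]>>CC[C@@:2]1(C2CC2)[C:3](C(C)=O)=[N:6][S:7][O:1]1`: you find an acetyl group on C3, and an ethyl group and a cyclopropyl group on C2. As drawn, from left to right, this step is a 1,3-dipolar cycloaddition of a nitrile sulfide to a carbonyl group. This way round is one of two ways in which these two partners could add; calculation alone does not settle which way such partners take in an experiment. What are the two molecules on the left? One is the nitrile sulfide, in which C3 is triply bonded to N6, N6 carries a formal plus charge and S7, at the end of the chain, carries a formal minus charge. The other is a ketone, with C2 doubly bonded to O1. And on the right? You see one molecule, and it holds a ring of five atoms: two carbons, one nitrogen, one sulfur and one oxygen. Which bonds are new? You count two: C3-C2 forms between the two carbons, and S7-O1 closes the ring. Which bonds are gone? None breaks outright: C2-O1 drops to a single bond, and C3-N6, triple on the left, is drawn double on the right. The formal charges on N6 and S7 are absent from the product. There C2 is bonded to four different groups, and the drawing gives one configuration at that centre. Each reaction energy is taken between the separate, relaxed molecules of the two sides; electronic energies in the gas phase are used throughout; one set of geometries, optimised at B3LYP-D3(BJ)/def2-SVP, serves both levels. At B3LYP/def2-SVP this step's reaction energy is -5.3 kcal/mol; at B3LYP-D3(BJ)/def2-SVP it is -16.4 kcal/mol: the reaction energy shifts by -11.1 kcal/mol. In this class, with 63 steps counted, the median shift is -7.3 kcal/mol and eight of ten fall between -9.4 kcal/mol and -5.6 kcal/mol; this step is not among those counted; it lies under that span. For a further step of this class, its reaction energy at B3LYP/def2-SVP less 7.3 kcal/mol stands for the one at B3LYP-D3(BJ)/def2-SVP, allowing 2.1 kcal/mol, that span's farthest reach from its median; that margin is on the change of level alone. For this step the rule yields -5.3 kcal/mol less 7.3 kcal/mol, that is -12.6 kcal/mol, against -16.4 kcal/mol at B3LYP-D3(BJ)/def2-SVP; 3.8 kcal/mol apart, outside the margin. With the geometries unchanged, a better level, ωB97M-V/def2-TZVP, gives this step a reaction energy of -28.1 kcal/mol.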